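What becomes of the five-membered ring in this step, and how far does its barrier depend on the kind of calculation?

Begin with the groups on the reacting atoms in `N[n:3]1[cH:4][n:1][cH:9][c:7]1O>>N/[N:3]=[C:7](\O)[CH:9]1[N:1]=[CH:4]1`: N3 carries an amino group, its ring neighbour C7 carries a hydroxyl group, C4 and C9 each carry one hydrogen, and N1 carries nothing beyond its ring bonds. Its class: steps of two public data sets, computed anew, in which bonds between the same elements form, break and change their order in the same pattern.

The reactant `N[n:3]1[cH:4][n:1][cH:9][c:7]1O` is an imidazole, a five-membered ring that runs N3, C4, N1, C9, C7 and back to N3. Drawn with alternating single and double bonds, it has one double bond between C4 and N1 and another between C7 and C9, and N3 is joined to C4 and to C7 by single bonds. C4 and C9 are both neighbours of N1, and the two carbons are unbonded in the reactant.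

Now read across the arrow. One bond forms and one breaks in the skeleton: C4-C9 forms as a new bond, and N3-C4 breaks. C7-C9 drops to a single bond, and N3-C7 rises to a double bond.

What is new in the product `N/[N:3]=[C:7](\O)[CH:9]1[CH:4]=[N:1]1` is a three-membered ring of C4, C9 and N1, with a double bond from C4 to N1 and a single bond from C9 to N1. Outside that ring, C9 carries its hydrogen and its bond to C7. C7 now bears the hydroxyl group, C9 and a double bond to N3, and N3 bears the amino group in an open chain.

The geometries come from B3LYP-D3(BJ)/def2-SVP; the barriers, electronic energies in the gas phase, count from the minimum at the reactant end of the path. This step's barrier is 96.0 kcal/mol at M06-2X/def2-TZVP and 95.0 kcal/mol at ωB97M-V/def2-TZVP: it moves by -1.0 kcal/mol. Among the 52 steps of its class computed alike the median move is -1.0 kcal/mol; between -1.5 kcal/mol and -0.6 kcal/mol lie eight of ten: this step lies inside that span. In eight of ten or more of these steps the class's median, added to the barrier at M06-2X/def2-TZVP, gave the barrier at ωB97M-V/def2-TZVP to within 0.5 kcal/mol: on a next step of the class computed alike allow for that much. For this step the sum is 95.0 kcal/mol and the barrier at ωB97M-V/def2-TZVP 95.0 kcal/mol: 0.0 kcal/mol apart, within the allowance; without the median added the miss is 1.0 kcal/mol; this step is itself among the 52 steps counted.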